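How do I read this ring closure from its structures, and what can I say about its barrier?

Let us take the drawing as it stands, with the labels on the reacting atoms: `C[C:8](/[CH:7]=[C:6](/c1cccc(Cl)c1)[CH:1]=[CH2:9])=[C:4]=O>>C[C:8]1=[CH:7][C:6](c2cccc(Cl)c2)=[CH:1][CH2:9][C:4]1=O`. The step drawn here, read from left to right, is a six-electron ring closure of a dienylketene to a cyclohexa-2,4-dienone.

The reactant, `[CH2:9]=[CH:1]/[C:6](=[CH:7]\[C:8](C)=[C:4]=O)c1cccc(Cl)c1`, is an open chain, and the two atoms that meet are its two ends. At one end stands C4, the central carbon of the ketene unit: it carries the oxygen by a double bond and is joined to C8 by another double bond. At the other end stands C9, a methylene end with two hydrogens, double-bonded to C1. Next to C4 sits C8, which bears a methyl group. Next to C9 sits C1, which bears one hydrogen. Between C8 and C1 lie C7, with one hydrogen, and C6, which bears the phenyl ring with its chlorine in the meta position.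

The one new bond is C4-C9. C4-C8 drops to a single bond, and so do C7-C6 and C1-C9. C8-C7 rises to a double bond, and C6-C1 rises to a double bond. The product, `C[C:8]1=[CH:7][C:6](c2cccc(Cl)c2)=[CH:1][CH2:9][C:4]1=O`, is a six-membered carbocycle. In it, C4 is a ketone carbon flanked by C8 and C9, and C9 is a ring methylene between C4 and C1.

The zero of every barrier is the minimum at the reactant end of the path; the level is B3LYP-D3(BJ)/def2-SVP throughout, and the kind of energy is electronic; no structure was relaxed in a solvent model: each such model acts on the gas-phase geometries as they are. In the gas phase this step's barrier is 6.3 kcal/mol; in a conductor-like polarizable continuum model of toluene it is 6.1 kcal/mol, a shift of -0.2 kcal/mol with the change of medium. Taking the 67 counted steps of the class together, a median shift of -0.2 kcal/mol is found, and a span of -0.3 kcal/mol to -0.1 kcal/mol for eight of ten; this step is one of the counted; it lies within that span. For a further step that belongs to this class, the estimate of the barrier in the conductor-like model of toluene is the value in the gas phase less 0.2 kcal/mol, the margin being 0.1 kcal/mol (so far does the span reach from its median); no error of a continuum model is in that margin, only the spread of the shift. Put to this step, the rule gives 6.3 kcal/mol less 0.2 kcal/mol, or 6.1 kcal/mol: to the tenth the barrier computed in the conductor-like model of toluene; the barrier in the gas phase, left as it is, lies 0.2 kcal/mol from the value computed in the conductor-like model of toluene.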